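`C=CC[N+:3](=[CH2:2])[O-:6].C1CC1[CH:9]=[CH2:8]>>C=CC[N:3]1[CH2:2][CH2:8][C@@H:9](C2CC2)[O:6]1`

`C=CC[N+:3](=[CH2:2])[O-:6].FC(F)(F)C(F)(F)[CH:9]=[CH2:8]>>C=CC[N:3]1[CH2:2][CH2:8][C@@H:9](C(F)(F)C(F)(F)F)[O:6]1`

As drawn, from left to right, either reaction is a 1,3-dipolar cycloaddition of a nitrone to an alkene.

The single change between the two structures is the group on C9: a three-membered carbon ring in the cyclopropyl member, and a two-carbon chain carrying five fluorines in the pentafluoroethyl member. The nitrone is the same molecule in both reactions. Its N3 bears a formal positive charge and an allyl group; a double bond joins N3 to the methylene carbon C2, and a single bond joins it to O6, which bears a formal negative charge. The other partner in each reaction is a terminal alkene, with a methylene end at C8 and the substituted carbon at C9.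

For both members the same two bonds form: C2-C8 joins the methylene carbon of the nitrone to the methylene end of the alkene, and O6-C9 joins the nitrone oxygen to the substituted alkene carbon. C2-N3 drops to a single bond, and so does C8-C9. The varied group stands directly on a reacting atom, C9, which gains the new bond to O6.

Each product is a saturated five-membered ring, an isoxazolidine, running N3, C2, C8, C9, O6 and back to N3. The formal charges are gone. N3 keeps the allyl group, whose own double bond is drawn unchanged, and C9 keeps the group of its member, as a stereocentre drawn in one configuration.

A gap is called only where it is larger than 1.0 kcal/mol; the level B3LYP-D3(BJ)/def2-SVP and the gas phase apply to every barrier here; the two barriers have the same kind of zero: the separated molecules; both kinds of energy are computed on one set of geometries, optimised at B3LYP-D3(BJ)/def2-SVP, with the harmonic frequencies from there; 298.15 K and 1 atm, ideal gas, are the conditions of the free energies; at the saddle point the two molecules move as one: of two molecules' translation and rotation only one molecule's is left, and the free energy counts that loss where the electronic energy does not.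

In electronic energy the barrier is 7.4 kcal/mol for the cyclopropyl member and 2.6 kcal/mol for the pentafluoroethyl member: the pentafluoroethyl member has the lower barrier, by 4.8 kcal/mol.

The cyclopropyl member's barrier stands at 21.4 kcal/mol and the pentafluoroethyl member's at 18.1 kcal/mol in free energy; the pentafluoroethyl member's is the lower by 3.3 kcal/mol.

The barriers move by +14.0 kcal/mol for the cyclopropyl member and by +15.5 kcal/mol for the pentafluoroethyl member between electronic energy and free energy; the gap between the two, counted as the pentafluoroethyl member's barrier less the cyclopropyl member's, changes from -4.8 kcal/mol to -3.3 kcal/mol, by 1.5 kcal/mol.

Across 161 counted pairs of 208 reactions in this class, by size, the median move is 14.5 kcal/mol for a barrier and 0.5 kcal/mol for a gap, and eight gaps of ten move by 0.8 kcal/mol or less; the order that is called in electronic energy, in 97 pairs, stands in free energy in 80, is turned round in none and is too close to call in 17; the count takes in this pair too.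

If a further pair of this class is in question, the gap in free energy is estimated as the gap in electronic energy, plus or minus 0.8 kcal/mol in eight cases of ten; a barrier by itself moves by 14.5 kcal/mol in the median, at least twice as far as a gap (0.5 kcal/mol); the 0.8 kcal/mol comes from the spread of the gaps' moves and says nothing of the error of the harmonic treatment.

This pair's gap moves by 1.5 kcal/mol, beyond the allowance of 0.8 kcal/mol; the order of the two holds, with the pentafluoroethyl member the lower in electronic energy as in free energy.

How often such an estimate holds was counted on some computed cases of the class; for further cases it may hold less often.

The members are compared by their endo transition states, and the exo ones are left out. On the same geometries the more reliable ωB97M-V/def2-TZVP gives electronic barriers of 12.8 kcal/mol for the cyclopropyl member and 10.1 kcal/mol for the pentafluoroethyl member.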